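Look at the step on the board, and start with what sits around the reacting atoms: `C[C:3](C)(c1ccc(F)cc1)[C:5](=O)[N-:4][Cl:9]>>C[C:3](C)(c1ccc(F)cc1)[N:4]=[C:5]=O.[Cl-:9]`. C3 carries two methyl groups and a fluorophenyl ring, and it is bonded to the carbonyl carbon C5. C5 is bonded to N4, which bears the formal negative charge and the chlorine Cl9. What changes across the arrow? C3-N4 forms, C3-C5 breaks and N4-Cl9 breaks, and C5-N4 rises to a double bond. On the right, C3 keeps its methyl groups and its ring, and Cl9 stands alone as an anion. The step drawn here, read from left to right, is a Hofmann rearrangement of an N-haloamide anion to an isocyanate and a halide ion.

This step has one saddle point, so how many numbers can you quote as its barrier? How far does the number move with the kind of energy, with the level and with the medium?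

You need a convention to begin with: unless something else is named, barriers are counted from the reactant at its lowest located minimum and given in electronic energy, in a conductor-like polarizable continuum model of water, at ωB97M-V/def2-TZVP//B3LYP-D3(BJ)/ma-def2-SVP (with p functions on hydrogen); the geometries were optimised in that medium too. On that footing, the calculation finds a barrier of 23.4 kcal/mol above the reactant at its lowest located minimum, in electronic energy at ωB97M-V/def2-TZVP//B3LYP-D3(BJ)/ma-def2-SVP (with p functions on hydrogen) in a conductor-like polarizable continuum model of water.

Now walk through the kinds of energy. Zero-point energy comes next, and the step has a barrier of 21.6 kcal/mol above the reactant at its lowest located minimum, in electronic energy with zero-point energy at ωB97M-V/def2-TZVP//B3LYP-D3(BJ)/ma-def2-SVP (with p functions on hydrogen) in a conductor-like polarizable continuum model of water. Enthalpy is the following kind, with a barrier of 22.0 kcal/mol above the reactant at its lowest located minimum, in enthalpy at ωB97M-V/def2-TZVP//B3LYP-D3(BJ)/ma-def2-SVP (with p functions on hydrogen) in a conductor-like polarizable continuum model of water. Then you reach free energy, where you meet a barrier of 20.3 kcal/mol above the reactant at its lowest located minimum, in free energy (harmonic, 1 atm) at ωB97M-V/def2-TZVP//B3LYP-D3(BJ)/ma-def2-SVP (with p functions on hydrogen) in a conductor-like polarizable continuum model of water. Treat the low modes after Grimme, and the saddle point shows a barrier of 20.8 kcal/mol above the reactant at its lowest located minimum, in free energy (low modes after Grimme, 1 atm) at ωB97M-V/def2-TZVP//B3LYP-D3(BJ)/ma-def2-SVP (with p functions on hydrogen) in a conductor-like polarizable continuum model of water.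

What is a standard state? The standard state of a free energy for a dissolved species is the fixed reference concentration or pressure at which that species is taken to be present. On the molar standard state, the harmonic treatment gives a barrier of 20.3 kcal/mol above the reactant at its lowest located minimum, in free energy (harmonic, 1 M) at ωB97M-V/def2-TZVP//B3LYP-D3(BJ)/ma-def2-SVP (with p functions on hydrogen) in a conductor-like polarizable continuum model of water. The treatment after Grimme gives a barrier of 20.8 kcal/mol above the reactant at its lowest located minimum, in free energy (low modes after Grimme, 1 M) at ωB97M-V/def2-TZVP//B3LYP-D3(BJ)/ma-def2-SVP (with p functions on hydrogen) in a conductor-like polarizable continuum model of water.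

What about the level of theory? Keeping the structures of the saddle point and of the minima on both sides as B3LYP-D3(BJ)/ma-def2-SVP (with p functions on hydrogen) gave them, the barrier in electronic energy above the reactant at its lowest located minimum in a conductor-like polarizable continuum model of water is 14.5 kcal/mol at B3LYP-D3(BJ)/ma-def2-SVP (with p functions on hydrogen), 15.6 kcal/mol at B3LYP-D3(BJ)/def2-TZVP, 20.2 kcal/mol at PBE0-D3(BJ)/def2-TZVP, 22.3 kcal/mol at ωB97X-D/def2-TZVP and 23.4 kcal/mol at ωB97M-V/def2-TZVP.

And the medium? Three continuum media are on hand. Take one: going from the gas phase to a conductor-like polarizable continuum model of dichloromethane at B3LYP-D3(BJ)/ma-def2-SVP (with p functions on hydrogen), both on the geometries optimised in a conductor-like polarizable continuum model of water, in electronic energy, lowers the barrier, counted from the reactant at its lowest located minimum, by 4.2 kcal/mol. Take the second: going from the gas phase to a conductor-like polarizable continuum model of acetonitrile at B3LYP-D3(BJ)/ma-def2-SVP (with p functions on hydrogen), both on the geometries optimised in a conductor-like polarizable continuum model of water, in electronic energy, lowers the barrier, counted from the reactant at its lowest located minimum, by 4.9 kcal/mol. Take the third: going from the gas phase to a conductor-like polarizable continuum model of water at B3LYP-D3(BJ)/ma-def2-SVP (with p functions on hydrogen), both on the geometries optimised in a conductor-like polarizable continuum model of water, in electronic energy, lowers the barrier, counted from the reactant at its lowest located minimum, by 5.1 kcal/mol.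

Where does the step lead? The path has a -41.8 kcal/mol reaction energy between the minima at the two ends of the path, in electronic energy at ωB97M-V/def2-TZVP//B3LYP-D3(BJ)/ma-def2-SVP (with p functions on hydrogen) in a conductor-like polarizable continuum model of water. It also has a -49.4 kcal/mol reaction energy between the minima at the two ends of the path, in electronic energy at B3LYP-D3(BJ)/ma-def2-SVP (with p functions on hydrogen) in a conductor-like polarizable continuum model of water.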